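`COC(=O)c1ccccc1CNS(=O)(=O)c1c(OC)cc(OC)c(N(C[CH:2]=[CH2:6])C(C)=O)[c:8]1`

How far apart are C2 and C8 at the transition state of this step?

Here is the step as drawn: `COC(=O)c1ccccc1CNS(=O)(=O)c1c(OC)cc(OC)c(N(C[CH:2]=[CH2:6])C(C)=O)[c:8]1>>COC(=O)c1ccccc1CNS(=O)(=O)c1c(OC)cc(OC)c2[c:8]1[C@@H:2]([CH2:6])CN2C(C)=O`

What happens here is a closure of a five-membered ring by an aryl radical at an allyl group.

Reading the left side: C8 is the aryl carbon with the unpaired electron, and it bears no substituent. One ring neighbour of C8 carries the sulfonyl group, whose nitrogen bears a benzyl group with a methyl ester on its ring. The other ring neighbour carries a nitrogen, and that nitrogen holds an acetyl group and the allyl chain. C2 is the inner alkene carbon of that chain, and C6 is its methylene end. Two methoxy groups also sit on the arene, neither of them on a neighbour of C8.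

Bond bookkeeping for the right side: C2-C8 forms, C6-C2 becomes single, and the unpaired electron is drawn on C6. Nothing is drawn as breaking.

Two questions for the geometry. How close do C2 and C8 come at the saddle point? And how far has C6-C2 stretched there?

The alkene gives the reference, C6-C2 measuring 1.32 Å at the reactant end. Beside it stands C6-C2 measuring 1.34 Å at the saddle point, with C2-C8 measuring 2.39 Å in the transition structure. The right-hand side of the drawing has a C2-C8 length of 1.53 Å at the end of the path and C6-C2 measuring 1.49 Å at the product end.

Now the energy: how high is the barrier, and where does the step land? For the numbers here, counting starts at the minimum on the reactant side, with gas-phase electronic energy. Behind both energies and geometries stands a neural network potential, OrbMol v2. This step has a barrier that comes to 3.5 kcal/mol. The whole step comes with a reaction energy that comes to -32.8 kcal/mol from start to end of the path. The barrier comes from one starting conformer. The potential was built to copy ωB97M-V/def2-TZVPD.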